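The bonds that have to be made and broken all stand in this drawing: `C[C:9]1=[CH:12][CH2:13][CH2:7][CH:10]=[C:5]1F.O=C1OC(=O)[CH:6]=[CH:2]1>>C[c:9]1[cH:12][cH:13][cH:7][cH:10][c:5]1F.O=C1OC(=O)[CH2:6][CH2:2]1`. As drawn, from left to right, this step is a transfer of two hydrogens from a dihydroarene to an alkene, drawn as one step. On the product side H13-C2 and H7-C6 are new bonds, while H13-C13 and C7-H7 are gone. The dihydroarene `C[C:9]1=[CH:12][CH2:13][CH2:7][CH:10]=[C:5]1F` is a six-membered carbon ring with a methyl group on C9, a fluorine on C5, and two ring double bonds, C9-C12 and C10-C5. Its two methylene carbons, C13 and C7, are bonded to each other, and each gives up one hydrogen: H13 from C13 and H7 from C7. The alkene `O=C1[CH:2]=[CH:6]C(=O)O1` is maleic anhydride, a five-membered ring of four carbons and one oxygen. Its C2 and C6 are joined by the double bond, and each carries one hydrogen and a carbonyl group. H13 ends up on C2 and the former H7 on C6, and C2-C6 drops to a single bond. That gives succinic anhydride, `O=C1[CH2:2][CH2:6]C(=O)O1`, in which C2 and C6 are methylene carbons. The other product, `C[c:9]1[cH:12][cH:13][cH:7][cH:10][c:5]1F`, is a fluorotoluene with its methyl group and fluorine on neighbouring carbons of a benzene ring. C13 and C7 each carry one hydrogen there. C13-C7, C13-C12 and C7-C10, drawn single on the left, gain double-bond character as bonds of that benzene ring. C9-C12 and C10-C5, drawn double on the left, are benzene-ring bonds on the right.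

In this class two molecules become two others; everything here is at B3LYP-D3(BJ)/def2-SVP in the gas phase, the geometries and harmonic frequencies too; for both reaction energies the reactant side's energy is taken off the product side's: a difference between the separate, relaxed molecules of the two sides; free energies are for ideal gases at 298.15 K, each species at 1 atm. The correction of this step is -0.7 kcal/mol: its reaction energy is -39.1 kcal/mol in electronic energy and -39.8 kcal/mol in free energy. By itself the entropy term is -1.4 kcal/mol: no molecule is gained or lost, so little free motion is traded for vibration or back; the rest of the correction, +0.7 kcal/mol, is zero-point energy and thermal enthalpy. Taking every class together, over 2,071 computed steps in which two molecules become two others, none larger than 23 non-hydrogen atoms, the middle one of the corrections is +1.9 kcal/mol; four in five stay between +0.1 kcal/mol and +3.7 kcal/mol; for a similar step of a class not counted here: add 1.9 kcal/mol to its electronic reaction energy; margin 1.8 kcal/mol. A step run backwards has the opposite correction, though, so that estimate holds only for steps like those counted. Counting this class alone, 42 steps give a median correction of +1.2 kcal/mol, four in five between +0.2 kcal/mol and +1.7 kcal/mol; the step told here stands under that range. Knowing the class sharpens the estimate: add 1.2 kcal/mol to the electronic reaction energy of a further step to reach the one in free energy, margin 1.0 kcal/mol, as far as that range reaches from the median; such a margin covers the correction alone and says nothing of how accurate either reaction energy is. On this step the coarser rule gives -37.2 kcal/mol against -39.8 kcal/mol computed: 2.6 kcal/mol apart, outside the coarser rule's margin of 1.8 kcal/mol. With the class known, -39.1 kcal/mol plus 1.2 kcal/mol comes to -37.9 kcal/mol, which leaves 1.9 kcal/mol to the computed -39.8 kcal/mol, outside the class's margin of 1.0 kcal/mol; the nearer estimate is the class's.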